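`[H]/N=[C:4](/C)[CH2:2][NH:3][NH2:6]`

An imine carbon, C4, bears a methyl group and is joined to the methylene carbon C2, which carries a hydrazine chain through N3, with H6 on the terminal nitrogen N6: `[H]/N=[C:4](/C)[CH2:2][NH:3][NH2:6]>>[H]/[N:6]=[NH+:3]/[CH2-:2].[H]/N=[CH:4]/C`. What changes in this step is this: a carbon-hydrogen bond forms, a carbon-carbon bond breaks, a hydrogen-nitrogen bond breaks and a nitrogen-nitrogen single bond becomes a double bond; the class of this step holds steps that start from one molecule, taken from a public data set and computed anew, that share one pattern of such changes with it. In the steps of one class the same bonds change and the same ones share an atom; the members have at most 10 non-hydrogen atoms. The reactant `[H]/N=[C:4](/C)[CH2:2][NH:3][NH2:6]` is a single open-chain molecule: C2 stands between C4 and N3 and bears two hydrogens, N3 bears one hydrogen, and N6 bears two, H6 among them, while the nitrogen of the imine bears one. H6 passes from N6 to C4: the N6-H6 bond breaks and the C4-H6 bond forms. The C2-C4 bond breaks, which divides the chain into two molecules. N3-N6 rises to a double bond. At the saddle point the reacting atoms H6, N6, N3, C2 and C4 form a ring of five atoms. One product, `[H]/N=[CH:4]/C`, is an imine whose carbon C4 bears the former H6 and the methyl group. The other, `[H]/[N:6]=[NH+:3]/[CH2-:2]`, is a neutral molecule with two formal charges: N3 carries a formal positive charge and one hydrogen, N6 carries one hydrogen, and C2 carries a formal negative charge and two hydrogens. B3LYP-D3(BJ)/def2-SVP, gas phase, for energies, geometries and harmonic frequencies alike; in this class one molecule passes through the saddle point, and both barriers count from the minimum at the reactant end of the path. To the electronic barrier is added the change in zero-point energy, the energy that a molecule's vibrations keep even at absolute zero. This step's barrier goes from 62.1 kcal/mol in electronic energy to 57.4 kcal/mol with zero-point energy: by -4.7 kcal/mol. Among 51 steps of this class the correction runs from -6.0 kcal/mol to -4.7 kcal/mol in four cases of five, with -5.3 kcal/mol as its median; the step told here lies at the upper end of that range. With 5.3 kcal/mol taken off, the electronic barrier met the barrier with zero-point energy within 0.7 kcal/mol in at least four of five counted steps; the same serves for a further step of the class. 62.1 kcal/mol less 5.3 kcal/mol leaves 56.8 kcal/mol; computed: 57.4 kcal/mol; the gap, 0.6 kcal/mol, lies inside the margin.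

How often such an estimate holds was counted on some computed cases of the class; for further cases it may hold less often.

This step's electronic barrier is better taken from ωB97M-V/def2-TZVP, which on the same geometries gives 70.2 kcal/mol.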